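`CC[C@:4]1(C(F)(F)F)[CH2:1][C:5](=O)[O:7]1>>CC[C:4](C(F)(F)F)=[CH2:1].O=[C:5]=[O:7]`

`CC[C@@:4]1(C2CC2)[CH2:1][C:5](=O)[O:7]1>>CC[C:4](C1CC1)=[CH2:1].O=[C:5]=[O:7]`

One class holds both reactions shown: taken from left to right as drawn, either one is a loss of carbon dioxide from a beta-lactone ([2+2] cycloreversion to an alkene).

The one change between the two structures is the group on C4: a trifluoromethyl group in the trifluoromethyl member, a cyclopropyl ring in the cyclopropyl member. Each left-hand side is a single molecule, a beta-lactone with a four-membered ring. Around that ring, C4 is bonded to C1, C1 to the carbonyl carbon C5, C5 to the ring oxygen O7, and O7 back to C4. Each right-hand side is two separate molecules: carbon dioxide and an alkene. The bond changes are the same in both members. C1-C5 breaks and C4-O7 breaks, and the ring is gone. C1-C4 rises to a double bond, with C1 now the methylene end of the alkene. O7-C5 rises to a double bond, and C5 with its two oxygens is the carbon dioxide. The changed group sits directly on a reacting atom on both sides. On the left-hand side it is attached to C4, the ring carbon that holds O7. On the right-hand side it is attached to C4 as an alkene carbon, at the double bond to C1.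

The four reaction energies are computed at B3LYP-D3(BJ)/def2-SVP for the gas phase; reactants and products keep the structures optimised at B3LYP-D3(BJ)/def2-SVP, where their harmonic frequencies are computed as well; a difference of 1.0 kcal/mol or less is too close to call; above that, the lower reaction energy is the more negative or less positive one; one definition serves both members: right-hand side less left-hand side, taken between the separate, relaxed molecules of the two sides; each free energy is that of ideal gases at 1 atm and 298.15 K; where one molecule becomes two, vibration is traded for the free motion of a further molecule, and the entropy so gained puts the reaction energy in free energy below the electronic one.

Taken in electronic energy, the reaction energy is -8.7 kcal/mol in the trifluoromethyl member's case and -4.7 kcal/mol in the cyclopropyl member's; the trifluoromethyl member's reaction energy is the lower of the two, by 4.0 kcal/mol.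

In free energy the reaction energy of the trifluoromethyl member is -22.3 kcal/mol and that of the cyclopropyl member -18.8 kcal/mol; the two differ by 3.5 kcal/mol, with the trifluoromethyl member the lower.

The difference, the cyclopropyl member's reaction energy less the trifluoromethyl member's, is itself a reaction energy: that of a formal exchange, the cyclopropyl member's reaction run forwards and the trifluoromethyl member's run backwards.

The trifluoromethyl member's reaction energy shifts by -13.6 kcal/mol between electronic energy and free energy; the cyclopropyl member's shifts by -14.1 kcal/mol; the difference was +4.0 kcal/mol and becomes +3.5 kcal/mol: a change of 0.5 kcal/mol.

Within the class (196 counted pairs from 106 reactions), a pair's difference changes by a median of 0.4 kcal/mol, against 13.7 kcal/mol for a reaction energy alone, both as sizes; in eight pairs out of ten the change is 0.7 kcal/mol or less; ranking is possible in electronic energy for 140 pairs: in free energy the ranking comes out the same in 133, opposite in none, too close to call in 7; this pair is part of that count.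

In the case of one more pair from this class, the difference in electronic energy serves as the estimate in free energy, to within 0.7 kcal/mol eight times out of ten; the lower member stays the lower in 133 of 140 pairs that can be ranked; for a single reaction energy the median shift is 13.7 kcal/mol, two times the difference's 0.4 kcal/mol or more; what is measured is the change of the kind of energy, not the error of the harmonic treatment.

This pair: a change of 0.5 kcal/mol in the difference, within the 0.7 kcal/mol that covers eight pairs in ten; and the trifluoromethyl member keeps the lower reaction energy from electronic energy to free energy.

How often such an estimate holds was counted on some computed cases of the class; for further cases it may hold less often.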